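The question is how high the barrier of the step `C[C:6]1=[C:2](c2ccccn2)[O:8][C:7](=[O:4])[C:3]1=[O:5]>>C[C:6]([C:2](c1ccccn1)=[O:8])=[C:3]=[O:5].[C-:7]#[O+:4]` lies and what its transition state looks like.

The forecaster could see the structures, the bonds that change, the level and the medium, and it could see no number of the calculation. The step drawn here, read from left to right, is a loss of carbon monoxide from a furan-2,3-dione to an alpha-oxoketene. The ring of `C[C:6]1=[C:2](c2ccccn2)[O:8][C:7](=[O:4])[C:3]1=[O:5]` has five atoms. It runs through C6, C2, O8, C7 and C3. C7 carries the carbonyl oxygen O4 and sits between O8 and C3, while C3 carries O5. C6 bears the methyl group and C2 the pyridyl ring, with a double bond drawn between C6 and C2. The pyridyl ring takes no part in the list of changing bonds. The bonds O8-C7 and C7-C3 break, C7 and O4 leave as `[C-]#[O+]`, and the rest is `C[C:6](=[C:3]=[O:5])[C:2](=[O:8])c1ccccn1`. In that chain O8-C2 rises to a double bond, C3-C6 rises to a double bond, and C6-C2 drops to a single bond.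

A forecast from these drawings has to supply three things: a barrier, two lengths and the position of the transition state. The forecaster pictured both ring bonds at C7 breaking in one motion. The forecaster reasoned that the link between the two carbonyl carbons would be the weakest bond of the ring. That bond should stretch first and should end up clearly broken at the transition state. The forecaster expected O8-C7 to keep some ester character and to stretch only moderately. It reasoned that this bond would still lie in a bonding range as the leaving carbon began to pivot away. The forecaster assumed that a closed-shell leaving molecule and a well stabilised product would place the transition state roughly midway along the path. The forecaster judged that the step would need sustained heating but no extreme pyrolysis, and it inferred its barrier from that.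

The first thing to settle is the height of the climb. What follows is free energy (low modes after Grimme, 1 atm) at M06-2X/def2-TZVP on geometries from B3LYP-D3(BJ)/def2-SVP in the gas phase wherever nothing else is named, with each barrier counted from the reactant at its lowest located minimum. In the calculation the step costs a 31.7 kcal/mol barrier in free energy (low modes after Grimme, 1 atm) above the reactant at its lowest located minimum at M06-2X/def2-TZVP//B3LYP-D3(BJ)/def2-SVP in the gas phase. The blind forecast of 31.0 kcal/mol for the barrier in free energy (low modes after Grimme, 1 atm) above the reactant at its lowest located minimum at M06-2X/def2-TZVP//B3LYP-D3(BJ)/def2-SVP in the gas phase came out 0.7 kcal/mol too low, which counts as a hit. Across the whole step the balance stands at a 4.3 kcal/mol reaction energy in free energy (low modes after Grimme, 1 atm) between the separate, relaxed molecules of the two sides at M06-2X/def2-TZVP//B3LYP-D3(BJ)/def2-SVP in the gas phase.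

The lengths of the two breaking bonds are the next matter. For the carbon-oxygen bond in the ring, the optimised structures have O8-C7 at 1.38 Å at the reactant end of the path and O8-C7 at 2.11 Å at the transition state. The forecast of 1.85 Å for O8-C7 came out 0.26 Å too short. The carbon-carbon bond to the leaving atom has C7-C3 at 1.55 Å at the reactant end of the path and C7-C3 at 2.15 Å at the transition state. The forecast of 2.10 Å for C7-C3 came out 0.05 Å too short, which counts as a hit.

What remains is how far the electrons have moved at the saddle point. By bond order is meant the Wiberg bond order in the IAO basis, by charge the IAO charge, at B3LYP-D3(BJ)/def2-SVP. The remaining chain shows O8-C2 with a bond order of 1.57 at the transition state, C3-C6 with a bond order of 1.44 and C6-C2 with a bond order of 1.19. The two carbonyl bonds show C7-O4 with a bond order of 2.40 and C3-O5 with a bond order of 1.97. The atoms at the two breaking bonds have charges worth setting side by side. The leaving carbon carries 0.47 e on C7 at the reactant end of the path and 0.25 e on C7 at the transition state. The ring oxygen has -0.33 e on O8 at the reactant end of the path and -0.43 e on O8 at the transition state. The ketone carbon has 0.29 e on C3 at the reactant end of the path and 0.43 e on C3 at the transition state.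

The breaking bonds themselves come last. They show O8-C7 with a bond order of 0.22 and C7-C3 with a bond order of 0.30. O8-C7 stands at 79% of its change in bond order, and C7-C3 stands at 66% of its change in bond order. The two breaking bonds have made 72% of their change in bond order on average, with a synchronicity of 0.91 at the transition state. Along the path the bonds change in one stage, and along the path O8-C7 changes before C7-C3. The forecaster's guess that C7-C3 would stretch first does not hold. The blind forecast that the transition state would be central does not hold: the transition state is late.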